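Look with me at what sits on and next to the reacting atoms in this drawing: `[BH3-:8][NH3+:4].N#Cc1cccc([C:9](C2CC2)=[O:3])c1>>[BH2:8][NH2:4].N#Cc1cccc([C@@H:9](C2CC2)[OH:3])c1`. As drawn, from left to right, this step is a transfer of two hydrogens from an amine borane to a carbonyl group. What do you have on the left? The first molecule is the amine borane, with B8 bonded to N4. Boron carries a formal minus charge and three hydrogens, among them H8. Nitrogen carries a formal plus charge and three hydrogens, among them H4. The second molecule is a ketone. Its carbonyl carbon C9 is double-bonded to O3 and bears a cyclopropyl group and a benzene ring. That ring has a cyano group meta to the carbonyl group. Which hydrogen goes where? H8 passes from boron to carbon: B8-H8 breaks and H8-C9 forms. H4 passes from nitrogen to oxygen: H4-N4 breaks and H4-O3 forms. In the same step, C9-O3 drops to a single bond. What stands on the right? The boron and nitrogen of the first product bear two hydrogens each, and the formal charges are gone as drawn. The second product is an alcohol, with the former H4 on O3 as its hydroxyl group. Its carbon C9 now has four different substituents, the former H8 among them, and is drawn with one defined configuration. The level is B3LYP-D3(BJ)/def2-SVP throughout, and the kind of energy is electronic; as its zero a barrier has the separated molecules; the structures are the gas-phase ones throughout, and a solvent model is laid on them in single-point calculations. This step's barrier stands at 2.3 kcal/mol in the gas phase and at 11.8 kcal/mol in a conductor-like polarizable continuum model of acetonitrile; that makes a shift of +9.5 kcal/mol. Taking the 62 counted steps of the class together, eight of ten shifts lie from +8.3 kcal/mol to +10.7 kcal/mol, around a median of +9.6 kcal/mol; this step belongs to those counted and lies within that span. For a further step that belongs to this class, to get the barrier in the conductor-like model of acetonitrile, add 9.6 kcal/mol to the one in the gas phase, the margin being 1.3 kcal/mol, the farthest that the span runs from its median; such a margin leaves the continuum model's own error aside. With this step's own numbers the rule reads 2.3 kcal/mol plus 9.6 kcal/mol, or 11.9 kcal/mol, and the calculation in the conductor-like model of acetonitrile has 11.8 kcal/mol; the gap, 0.1 kcal/mol, lies inside the margin; the barrier in the gas phase, left as it is, lies 9.5 kcal/mol from the value computed in the conductor-like model of acetonitrile.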